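`O[CH3:6].[H]/N=[CH:5]/[N:3](N)N`

Look at four atoms, C5, C6, H6 and N3: at the saddle point of this step they form the ring of reacting atoms, and every bond that changes lies in it. Here is the step as drawn: `O[CH3:6].[H]/N=[CH:5]/[N:3](N)N>>[H]/N=[CH:5]/[CH2:6]O.N[NH:3]N`. This step is classed by the bonds that change in it: a carbon-carbon bond forms, a hydrogen-nitrogen bond forms, a carbon-hydrogen bond breaks and a carbon-nitrogen bond breaks; the other members are steps that start from two molecules, taken from a public data set and computed anew, that share this pattern. Membership goes by the changing bonds and by which of them share an atom, not by what else the molecules bear; the largest member has 10 non-hydrogen atoms.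

What are the two molecules? One is methanol. Its carbon, C6, bears a hydroxyl group and three hydrogens, and H6 is one of these three. The other is an open molecule of one carbon and four nitrogens. Its carbon, C5, bears one hydrogen, a double bond to a nitrogen that carries a hydrogen of its own, and a single bond to N3. What sits on N3? Two amino groups, each a nitrogen with two hydrogens, and N3 itself bears no hydrogen. Neither molecule carries a formal charge as drawn.

Which bonds change, and between which atoms? At C6, the bond C6-H6 breaks and the bond C6-C5 forms. At N3, the bond N3-C5 breaks and the bond H6-N3 forms. What is new in the products? C5 now bears C6, a carbon with a hydroxyl group and two hydrogens, in the place of N3. N3 now bears the former H6 in the place of C5, and it stands at the centre of a chain of three nitrogens.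

In this class two molecules meet at the saddle point; its barriers here are measured from the separated molecules, at B3LYP-D3(BJ)/def2-SVP, gas phase, on that level's own geometries and harmonic frequencies. Vibrations keep half a quantum each even at absolute zero: the zero-point energy; its change on the way to the saddle point goes into the barrier. The electronic barrier of this step, 67.8 kcal/mol, becomes 66.8 kcal/mol with zero-point energy: the correction amounts to -1.0 kcal/mol. Over 130 counted steps of the class: a median correction of -1.6 kcal/mol, -2.6 kcal/mol to -0.4 kcal/mol for four in five; this step's correction lies inside that range. A margin of 1.2 kcal/mol around the electronic barrier less 1.6 kcal/mol took in at least four in five of these steps: keep it for a further step. Checked on this step itself: 66.2 kcal/mol from the rule, 66.8 kcal/mol from the calculation, a distance of 0.6 kcal/mol, inside the margin.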